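Student: How high is the barrier of this step, and from where should I count it?

Tutor: Let us begin with the drawing, because the groups around the reacting atoms are what one can reason from: `CC[C:6](CC)([CH2:1]C(F)(F)F)[S@:2](C)=[O:9]>>CC[C:6](CC)=[CH:1]C(F)(F)F.C[S:2][OH:9]`. C6 carries two ethyl groups and the sulfur S2. S2 in turn bears a methyl group and the oxygen O9. The neighbour of C6 is C1, which carries the trifluoromethyl group and the hydrogen H1. Reading across the arrow, H1-C1 breaks, C6-S2 breaks and H1-O9 forms, while C1-C6 rises to a double bond and S2-O9 drops to a single bond. As drawn, from left to right, this step is a sulfoxide syn elimination.

Now think as somebody would who has only these structures. From them one would expect the trifluoromethyl group on C1 to ease the transfer of H1. The forecaster reasoned that the tertiary centre at C6 would give up its sulfur readily. It expected a barrier below that of a simple alkyl sulfoxide. For the energy of the step, the forecaster argued that the new oxygen-hydrogen bond and pi bond would repay only part of the two bonds lost. It expected the substituted alkene to offset a further share of that cost, and it concluded that the products should still lie above the reactant.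

Before any number, we need one convention: the level is ωB97M-V/def2-TZVP//B3LYP-D3(BJ)/def2-SVP in the gas phase, the energies are given in electronic energy and a barrier is counted from the reactant at its lowest located minimum, unless something else is named. Counted this way, the step has a barrier of 31.2 kcal/mol in electronic energy above the reactant at its lowest located minimum at ωB97M-V/def2-TZVP//B3LYP-D3(BJ)/def2-SVP in the gas phase. The blind forecast of 27.0 kcal/mol for the barrier in electronic energy above the reactant at its lowest located minimum at ωB97M-V/def2-TZVP//B3LYP-D3(BJ)/def2-SVP in the gas phase proved 4.2 kcal/mol too low.

You asked about the starting point, and the path offers a second one, the minimum at its reactant end. The same saddle point then shows a barrier of 30.8 kcal/mol in electronic energy above the minimum at the reactant end of the path at ωB97M-V/def2-TZVP//B3LYP-D3(BJ)/def2-SVP in the gas phase.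

Next, hold the structures still and vary only the method of the energy. One set of structures, the saddle point and the minima on both sides as optimised at B3LYP-D3(BJ)/def2-SVP, gives a barrier in electronic energy above the reactant at its lowest located minimum in the gas phase of 20.5 kcal/mol at B3LYP-D3(BJ)/def2-SVP, 25.1 kcal/mol at B3LYP-D3(BJ)/def2-TZVP, 22.8 kcal/mol at PBE0-D3(BJ)/def2-SVP, 30.4 kcal/mol at ωB97X-D/def2-TZVP and 31.2 kcal/mol at ωB97M-V/def2-TZVP. Each of these can be set against the level of the geometry itself. Begin with the one that keeps the functional of the geometry: with B3LYP-D3(BJ)/def2-SVP as the reference, B3LYP-D3(BJ)/def2-TZVP//B3LYP-D3(BJ)/def2-SVP gives a barrier, counted from the reactant at its lowest located minimum, that is 4.6 kcal/mol higher, in electronic energy in the gas phase. A second functional comes next, on the same basis set as the geometry: with B3LYP-D3(BJ)/def2-SVP as the reference, PBE0-D3(BJ)/def2-SVP//B3LYP-D3(BJ)/def2-SVP gives a barrier, counted from the reactant at its lowest located minimum, that is 2.3 kcal/mol higher, in electronic energy in the gas phase. Third, with B3LYP-D3(BJ)/def2-SVP as the reference, ωB97X-D/def2-TZVP//B3LYP-D3(BJ)/def2-SVP gives a barrier, counted from the reactant at its lowest located minimum, that is 9.9 kcal/mol higher, in electronic energy in the gas phase.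

That leaves the place where the step leads. The step has a reaction energy that comes to 9.8 kcal/mol in electronic energy between the minima at the two ends of the path at ωB97M-V/def2-TZVP//B3LYP-D3(BJ)/def2-SVP in the gas phase. The same path shows a reaction energy that comes to 2.0 kcal/mol in electronic energy between the minima at the two ends of the path at B3LYP-D3(BJ)/def2-SVP in the gas phase. Full separation brings a reaction energy that comes to 15.7 kcal/mol in electronic energy between the separate, relaxed molecules of the two sides at ωB97M-V/def2-TZVP//B3LYP-D3(BJ)/def2-SVP in the gas phase. The blind forecast of 6.0 kcal/mol for the reaction energy in electronic energy between the separate, relaxed molecules of the two sides at ωB97M-V/def2-TZVP//B3LYP-D3(BJ)/def2-SVP in the gas phase proved 9.7 kcal/mol too low.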